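Take the bonds to be made and broken in `C[c:5]1nc[cH:1][n:9][n:6]1.COB(OC)[C:7]#[CH:3]>>COB(OC)[c:7]1[cH:1]cn[c:5](C)[cH:3]1.[N:9]#[N:6]`: C5-C3 and C1-C7 form, C5-N6 and N9-C1 break. The step drawn here, read from left to right, is a Diels-Alder reaction of a triazine or pyridazine with an alkyne in which dinitrogen leaves in the same kinetic step. From the saddle point the path followed at this level leads down to the aromatic ring and dinitrogen and passes the bicyclic adduct's geometry without stopping at a minimum. What are you looking at in the two molecules? The first is a six-membered ring with three nitrogen atoms, and C5 and C1 stand opposite each other in it. C5 carries a methyl group and is bonded to N6 and to the third ring nitrogen; C1 carries a hydrogen and is bonded to N9. N6 and N9 are neighbours. The second molecule is a terminal alkyne: C3 carries a hydrogen, and C7 carries a boron atom with two methoxy groups. And what leaves? You lose N6 and N9 as dinitrogen, the two atoms joined by a triple bond. What is new in the product? It is a six-membered ring with one nitrogen atom. C3-C7, a triple bond in the alkyne, is a ring bond there, the boron group on C7 stands beside C1, and the methyl group on C5 stands beside C3. Measured from the separated molecules, the two barriers share one level, B3LYP-D3(BJ)/def2-SVP in the gas phase, which also gave geometries and harmonic frequencies; in this class two molecules meet at the saddle point. To the electronic barrier is added the change in zero-point energy, the energy that a molecule's vibrations keep even at absolute zero. A correction of +1.0 kcal/mol leads from this step's barrier of 17.2 kcal/mol in electronic energy to 18.2 kcal/mol with zero-point energy. +0.8 kcal/mol is the median correction over 296 of the class's steps, and +0.5 kcal/mol to +1.1 kcal/mol holds four in five of them; the step told here lies inside that range. The rule to carry over: electronic barrier plus 0.8 kcal/mol gives the barrier with zero-point energy, within 0.3 kcal/mol for at least four in five counted steps. On this step the rule predicts 18.0 kcal/mol, the calculation finds 18.2 kcal/mol, 0.2 kcal/mol away, inside the margin.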